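Student: When `[N-]=[N+]=Nc1ccccc1Cl` meets `CC1=CC1`, which way round do the two molecules join, and how high is the barrier each way?

Tutor: Let us begin with what the drawings themselves tell us. Here are the two molecules with their reacting atoms labelled: `Clc1ccccc1[N:6]=[N+:8]=[N-:2]` and `C[C:3]1=[CH:1]C1`. The azide carries its ortho-chlorophenyl group on N6, N8 is the middle nitrogen of the chain, and N2 at the far end carries no group at all. In the other molecule the ring double bond joins C1 and C3. C3 bears the methyl group, C1 bears one hydrogen, and a ring methylene links the two.

Either end of the nitrogen chain can meet either end of the double bond, and that gives us a fork. One branch, the methyl-bearing carbon at terminal nitrogen path, forms N6-C1 and N2-C3: `Clc1ccccc1[N:6]=[N+:8]=[N-:2].C[C:3]1=[CH:1]C1>>C[C@@:3]12C[C@@H:1]1[N:6](c1ccccc1Cl)[N:8]=[N:2]2`. The other branch, the methyl-bearing carbon at substituted nitrogen path, forms N6-C3 and N2-C1: `Clc1ccccc1[N:6]=[N+:8]=[N-:2].C[C:3]1=[CH:1]C1>>C[C@:3]12C[C@H:1]1[N:2]=[N:8][N:6]2c1ccccc1Cl`. Two bonds form on each branch. On each branch C1-C3 and N6-N8 drop to single bonds. Each product keeps the three-membered ring and gains a ring of five atoms beside it.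

Now, what would one expect from the structures alone? The forecaster reasoned that the filled orbital of the alkene should interact chiefly with the empty orbital of the azide. The forecaster thought that the largest lobe of that empty orbital would sit on N2. The forecaster argued that the methyl group on C3 should push electron density toward C1, and that C1 would carry the larger coefficient in the filled orbital. The forecaster expected that the best match would pair C1 with N2 and C3 with N6, and that the methyl-bearing carbon at substituted nitrogen path would have the lower barrier. Because the methyl group should be a weak perturbation, the two barriers were expected to lie fairly close.

Energies are given in electronic energy at ωB97M-V/def2-TZVP//B3LYP-D3(BJ)/def2-SVP in the gas phase, unless something else is named, and a barrier is counted from the separated molecules. On the order of the two barriers, the blind forecast that the methyl-bearing carbon at substituted nitrogen path would have the lower barrier holds: the barrier in electronic energy above the separated molecules at ωB97M-V/def2-TZVP//B3LYP-D3(BJ)/def2-SVP in the gas phase on the methyl-bearing carbon at terminal nitrogen path, 14.0 kcal/mol, is higher than that on the methyl-bearing carbon at substituted nitrogen path, 12.7 kcal/mol. The blind forecast of 2.0 kcal/mol for the gap by which the methyl-bearing carbon at substituted nitrogen path would lie below the other, both barriers taken in electronic energy above the separated molecules at ωB97M-V/def2-TZVP//B3LYP-D3(BJ)/def2-SVP in the gas phase, came out 0.7 kcal/mol too large, which counts as a hit.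

Next we follow each path to its transition state and ask how the two forming bonds compare. The bond orders are of Wiberg's kind, in the IAO basis and the charges are IAO charges, at B3LYP-D3(BJ)/def2-SVP. Where C3 meets N2, N6-C1 at the transition state of the methyl-bearing carbon at terminal nitrogen path, 2.24 Å, and N2-C3, 2.21 Å, are about the same. Where C3 meets N6, N2-C1 at the transition state of the methyl-bearing carbon at substituted nitrogen path, 2.21 Å, is shorter than N6-C3, 2.28 Å. How far has each path come at this point? The transition state is early in both paths.

So what does this come to between the two paths? In the calculation, the barrier in electronic energy above the separated molecules at ωB97M-V/def2-TZVP//B3LYP-D3(BJ)/def2-SVP in the gas phase of the methyl-bearing carbon at substituted nitrogen path lies 1.3 kcal/mol below that of the methyl-bearing carbon at terminal nitrogen path. The methyl-bearing carbon at substituted nitrogen path is favoured over the methyl-bearing carbon at terminal nitrogen path, of the paths computed.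

What can we say about the two transition states beyond their lengths? Take N2, the nitrogen that carries no group: the charge on N2 at the transition state of the methyl-bearing carbon at terminal nitrogen path, -0.15 e, and that at the transition state of the methyl-bearing carbon at substituted nitrogen path, -0.13 e, are about the same. And what about the products, the two ring systems we drew at the start? The reaction energy in electronic energy between the separate, relaxed molecules of the two sides at ωB97M-V/def2-TZVP//B3LYP-D3(BJ)/def2-SVP in the gas phase on the methyl-bearing carbon at terminal nitrogen path, -57.3 kcal/mol, and that on the methyl-bearing carbon at substituted nitrogen path, -57.5 kcal/mol, are about the same.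

You may also want to see how far the gap hangs on the method. For the method that produced the geometries, the barrier in electronic energy above the separated molecules at B3LYP-D3(BJ)/def2-SVP in the gas phase on the methyl-bearing carbon at substituted nitrogen path, 7.9 kcal/mol, is lower than that on the methyl-bearing carbon at terminal nitrogen path, 9.0 kcal/mol.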